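`C1CCN(/[C:8](=[CH:4]/[CH:9]=[CH2:7])[CH:5]=[CH2:6])C1`

Start with the ledger of bonds and take nothing on trust. C7-C6 forms, and it is the only bond drawn new. C7-C9, C4-C8 and C5-C6 are each drawn double in the reactant, and each drops to a single bond. C9-C4 and C8-C5 are each drawn single in the reactant, and each rises to a double bond. The reactant is `C1CCN(/[C:8](=[CH:4]/[CH:9]=[CH2:7])[CH:5]=[CH2:6])C1`, an open chain of six labelled carbons that runs from C7 through C9, C4, C8 and C5 to C6, with the pyrrolidine nitrogen attached at C8. The product is `C1CCN([C:8]2=[CH:5][CH2:6][CH2:7][CH:9]=[CH:4]2)C1`. In it C6 and C7 are methylene carbons joined to one another, so the chain has become a ring of six carbons, and the nitrogen is still attached at C8.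

That is all the drawings tell. What stays open? How high is the top of the path? Where along the path does that top lie? How long is C7-C6 at a given point, and how much of a bond is it there? Does the path pause anywhere between its two ends?

Two conventions are needed in advance. On the energies: unless something else is named, an energy here is an electronic energy at B3LYP-D3(BJ)/def2-SVP in the gas phase, and a barrier is counted from the minimum at the reactant end of the path. On the bookkeeping of bonds: the bond orders are of Wiberg's kind, in the IAO basis and the charges are IAO charges.

Take the question of a pause at once. According to the calculation, the path runs in one stage.

Now walk from the reactant end. The thing to look at is the gap between the two chain ends, C7 and C6, and what the molecule has paid at that gap. On the way up, 27% into the stretch of the path in which the bonds change, the electronic energy at B3LYP-D3(BJ)/def2-SVP in the gas phase stands at 14.5 kcal/mol above the minimum at the reactant end of the path; C7-C6 is 2.50 Å long (bond order 0.16).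

What has to be known next is the position of the top. In the computed path the transition state comes at 50% of the stretch of the path in which the bonds change. A sceptic asks whether a position on the path and the progress of the bonds tell one tale; judged by how far the bond changes have come, the transition state is central. For the new bond taken alone, C7-C6 is half changed at 54% of the stretch of the path in which the bonds change.

How high is that top? The path's own answer is a barrier in electronic energy above the minimum at the reactant end of the path at B3LYP-D3(BJ)/def2-SVP in the gas phase that comes to 19.6 kcal/mol. One functional is one opinion, and a second energy on the same geometries is worth asking for; it returns a barrier in electronic energy above the minimum at the reactant end of the path at ωB97M-V/def2-TZVP//B3LYP-D3(BJ)/def2-SVP in the gas phase that comes to 23.5 kcal/mol.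

Beyond the top only one matter is left to check. Where do C7 and C6 stand close to the product end of the stretch, and where does the energy stand relative to the starting minimum? There, 96% into the stretch of the path in which the bonds change, the electronic energy at B3LYP-D3(BJ)/def2-SVP in the gas phase stands at 7.2 kcal/mol below the minimum at the reactant end of the path; C7-C6 is 1.71 Å long (bond order 0.95).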